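Student: How high is the barrier when `CCN(C)N=C=O` rearranges to `CCN1C(=O)N1C`, and which of the new bonds has come further at the saddle point?

Let me set the problem properly. The reaction is `C[N:8]([N:6]=[C:2]=O)[CH2:4]C>>C[N:8]1[C:2](=O)[N:6]1[CH2:4]C`. For the convention, the level is B3LYP-D3/TZVP in the gas phase and the energies are given in electronic energy, unless something else is named; a barrier is counted from the reactant as the data set optimised it on its own. The RGD1 data set reports no path followed from this saddle point at a DFT level; it assigned the saddle point to this reaction with a trained classifier; the energies, at B3LYP-D3/TZVP, are the set's own, and the bond orders and charges are ours, at B3LYP-D3(BJ)/def2-SVP on the set's geometries. How high is the barrier, and which of the two forming bonds, N8-C2 or C4-N6, is further along at the transition state?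

Begin with the drawn structures. In the reactant N8 carries a methyl group, the ethyl group through C4, and N6. N6 is doubly bonded to C2, and C2 is doubly bonded to oxygen. In the product N8, C2 and N6 make a ring of three atoms, C2 keeps its oxygen, and the ethyl group sits on N6. Comparing the two pictures gives the list of changes: N8-C2 forms, C4-N6 forms, and C4-N8 breaks. The double bond N6-C2 drops to a single bond. The four reacting atoms N8, C2, N6 and C4 form a ring at the transition state.

What would one expect from the structures alone? The forecaster reasoned that a saturated alkyl carbon shifts between two nitrogens only reluctantly, because it has to bridge both with partial bonds and has no pi system to help it. It thought the lone pair of N6 was delocalised into the cumulated unit, so that N6 would accept the incoming carbon poorly. The forecaster judged that closing a small ring around a carbonyl carbon would cost the reactant its cumulated bonding. The forecaster therefore expected a transition state high above the reactant. The forecaster pictured C4 roughly in the middle between the two nitrogens. It reasoned that N8 was bonding to C2 while giving up C4, so the breaking bond should be slightly longer than the forming one.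

Now the height. The calculation gives an 87.3 kcal/mol barrier in electronic energy at B3LYP-D3/TZVP in the gas phase (above the reactant as the data set optimised it on its own). On this barrier, the blind forecast of 65.0 kcal/mol for the barrier in electronic energy at B3LYP-D3/TZVP in the gas phase (above the reactant as the data set optimised it on its own) came out 22.3 kcal/mol too low. For the balance between the two sides the calculation gives a reaction energy in electronic energy at B3LYP-D3/TZVP in the gas phase (between the molecules of the two sides, each as the data set optimised it on its own) that comes to 20.7 kcal/mol. For the way back it gives a reverse barrier of 66.6 kcal/mol in electronic energy at B3LYP-D3/TZVP in the gas phase (above the product as the data set optimised it on its own).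

Next the geometry around the migrating carbon. The calculated saddle point has lengths of 1.43 Å for N8-C2 and 1.98 Å for C4-N6 and 2.01 Å for C4-N8 at the transition state. On the forming bond to C4, the forecast of 2.05 Å for C4-N6 came out 0.07 Å too long, which counts as a hit. On the breaking bond, the forecast of 2.12 Å for C4-N8 came out 0.11 Å too long, which counts as a hit.

The second part of your question is about bond orders. Here by bond order is meant the Wiberg bond order in the IAO basis, by charge the IAO charge, at B3LYP-D3(BJ)/def2-SVP on the data set's geometries. The calculation gives a bond order of 0.88 for N8-C2 at the transition state and a bond order of 0.41 for C4-N6. As shares of each bond's change: N8-C2 stands at 87% of its change in bond order, and C4-N6 stands at 42% of its change in bond order. For the breaking bond, C4-N8 stands at 60% of its change in bond order. The ring bond of N8 compares with the bond it gives up as follows: at the transition state, C4-N8 is less advanced than N8-C2. On where the saddle point stands between the two sides, the saddle point is late.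

In short: a barrier of 87.3 kcal/mol in electronic energy at B3LYP-D3/TZVP in the gas phase (above the reactant as the data set optimised it on its own); N8-C2 further along than C4-N6 at the transition state.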